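Where between reactants and product does the transition state of this step lie?

Drawn: `C1C[C:1](=[CH2:5])[C:7](=[CH2:9])C1.CC[CH:6]=[S:3]>>CC[C@H:6]1[CH2:5][C:1]2=[C:7](CCC2)[CH2:9][S:3]1`

As drawn, from left to right, this step is a hetero-Diels-Alder reaction of a diene with a thiocarbonyl compound.

Partner A is `[CH2:5]=[C:1]1CCC[C:7]1=[CH2:9]`, which bears C1, C5, C7 and C9, and partner B is `CC[CH:6]=[S:3]`, which bears S3 and C6.

Reading the structures: C5 and C9 are the two methylene ends, sitting on C1 and C7, and those two carbons are joined to each other inside a five-membered ring. C6 carries an ethyl group and one hydrogen and is double-bonded to S3. Two bonds form, C5-C6 and C9-S3. C1-C7 rises to a double bond, and C5-C1, C7-C9 and C6-S3 each drop to a single bond. The product has a new six-membered ring that holds S3, with the ethyl group still on C6.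

Open points for later: does the bond change come in one go or in pieces, which partner hands over electrons, and what does it cost to bend each partner into shape?

Now the saddle point. The reacting atoms form a ring of six atoms there, and the shape is endo, with ethyl as the reference group. The optimised structure has a single imaginary frequency of 336i cm-1 and 2.25 Å for C5-C6 and 2.61 Å for C9-S3 at the transition state. Compare C5-C6 measuring 1.53 Å at the product end of the path and C9-S3 measuring 1.83 Å.

Bond orders are Wiberg bond orders in the IAO basis and charges are IAO charges, at B3LYP-D3(BJ)/def2-SVP. Which of the two new bonds has come further? The bond order of C9-S3 at the transition state, 0.28, is smaller than that of C5-C6, 0.35. In terms of progress, C5-C6 has covered 34% of the way to its product bond order at the transition state, and C9-S3 has covered 26% of the way to its product bond order. Of the bonds already drawn, note a C1-C7 bond order of 1.25 and a C6-S3 bond order of 1.54.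

Back to the opening question: on average the two forming bonds stand at 30% of their change in bond order, and the transition state is early. As for one go or pieces, along the path the bonds change in one stage, and the saddle point has a synchronicity of 0.87 at the transition state.

Next, the electrons. Partner A has given up 0.16 e of charge at the transition state, and partner B has taken up 0.16 e of charge at the transition state. Look at S3: -0.04 e on S3 at the reactant end of the path, then -0.11 e on S3 at the transition state.

Energies from here on. Unless the sentence names something else, read every energy as enthalpy at ωB97X-D/def2-TZVP on geometries from B3LYP-D3(BJ)/def2-SVP in the gas phase and every barrier as measured from the separated molecules.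

What does the bending cost? In the calculation, the electronic distortion energy of partner B at B3LYP-D3(BJ)/def2-SVP in the gas phase, 6.4 kcal/mol, is smaller than that of partner A, 9.2 kcal/mol. The same structure yields an electronic interaction energy of -16.3 kcal/mol between the two distorted partners at the transition state at B3LYP-D3(BJ)/def2-SVP in the gas phase.

How high is the climb? The calculation gives a barrier that comes to 8.4 kcal/mol above the separated molecules, in enthalpy at ωB97X-D/def2-TZVP//B3LYP-D3(BJ)/def2-SVP in the gas phase.

And where does the step end? The computed end point is a reaction energy of -42.5 kcal/mol between the separate, relaxed molecules of the two sides, in enthalpy at ωB97X-D/def2-TZVP//B3LYP-D3(BJ)/def2-SVP in the gas phase.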